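`C[C@@H:9]1[CH:2]=[C:5](c2ccccn2)[CH2:8][S:6]1(=O)=O>>C/[CH:9]=[CH:2]/[C:5](c1ccccn1)=[CH2:8].O=[S:6]=O`

`CC(=O)OC[C:5]1=[CH:2][C@H:9](C)[S:6](=O)(=O)[CH2:8]1>>CC(=O)OC[C:5](/[CH:2]=[CH:9]/C)=[CH2:8].O=[S:6]=O`

As drawn, from left to right, either reaction is a cheletropic loss of sulfur dioxide from a 3-sulfolene to a diene.

In the 2-pyridyl member and in the acetoxymethyl member the reactant has the same core: a five-membered ring of four carbons and one sulfur, with two oxygens on the sulfur. Around the ring, S6 is bonded to C9 and to C8; C9 carries a methyl group and is a stereocentre, C8 is a methylene carbon, C2 bears one hydrogen, and C2-C5 is the ring's double bond. In both reactions C9-S6 and C8-S6 break, and S6 leaves with its two oxygens as sulfur dioxide. No pair of atoms becomes newly bonded. C2-C5 drops to a single bond. C9-C2 rises to a double bond, and C5-C8 rises to a double bond. The one group that is changed sits on C5: in the 2-pyridyl member it is a pyridine ring joined through the carbon next to its nitrogen, in the acetoxymethyl member a methylene carbon that carries the acetate oxygen. C5 is bonded to C8, an end of a breaking bond, and stands two bonds from C9, the end of the other; neither breaking bond ends on C5 itself. The organic product is an open-chain diene, with C8 as its methylene end, C9 and its methyl group at the opposite end, and the varied group on C5.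

Every barrier below is an electronic energy in the gas phase; the energies at both levels rest on the geometries optimised at B3LYP-D3(BJ)/def2-SVP; the two barriers have one kind of zero: the reactant at its lowest located minimum; a gap is called only where it is larger than 1.0 kcal/mol. At M06-2X/def2-TZVP the calculation gives 31.7 kcal/mol for the 2-pyridyl member and 28.6 kcal/mol for the acetoxymethyl member; between the two lies a gap of 3.1 kcal/mol, the acetoxymethyl member being the lower. The 2-pyridyl member comes to a barrier of 33.6 kcal/mol at ωB97M-V/def2-TZVP, the acetoxymethyl member to one of 30.7 kcal/mol; the gap is 2.9 kcal/mol, and the lower barrier is the acetoxymethyl member's. The barriers move by +1.9 kcal/mol for the 2-pyridyl member and by +2.1 kcal/mol for the acetoxymethyl member between M06-2X/def2-TZVP and ωB97M-V/def2-TZVP; with its sign, as the acetoxymethyl member's barrier less the 2-pyridyl member's, the gap reads -3.1 kcal/mol and then -2.9 kcal/mol: a move of 0.2 kcal/mol. Taking the counted pairs of the class together, 397 pairs of 293 reactions, 2.1 kcal/mol is the median size of a barrier's move and 0.2 kcal/mol that of a gap's; eight of ten gaps move by 0.4 kcal/mol or less; counted over the 240 pairs whose gap is called at M06-2X/def2-TZVP: the same order at ωB97M-V/def2-TZVP in 227, the other order in none, too close to call in 13; this pair is one of those counted. When a further pair of the class is taken up, the gap at ωB97M-V/def2-TZVP is usually found within 0.4 kcal/mol of the gap at M06-2X/def2-TZVP; the barriers themselves move at least twice as far: 2.1 kcal/mol in the median against 0.2 kcal/mol; how true either level is lies outside these numbers. With 0.2 kcal/mol, the move of this pair's gap lies within the 0.4 kcal/mol that eight of ten keep; the pair's order holds: the acetoxymethyl member has the lower barrier at M06-2X/def2-TZVP and at ωB97M-V/def2-TZVP.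

How often such an estimate holds was counted on some computed cases of the class; for further cases it may hold less often.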